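Notes to self on one step, `Fc1cccc([N:7]=[N+:9]=[N-:3])c1.CCO[C:2](C)=[CH2:5]>>CCO[C@:2]1(C)[N:3]=[N:9][N:7](c2cccc(F)c2)[CH2:5]1`, where partner A is `[N-:3]=[N+:9]=[N:7]c1cccc(F)c1`, which bears N3, N7 and N9, and partner B is `[CH2:5]=[C:2](C)OCC`, which bears C2 and C5.

On first sight of these structures the forecaster thought that partner A would be the electron-poor side and partner B the electron-rich side. As drawn, from left to right, this step is a 1,3-dipolar cycloaddition of an azide to an alkene.

Reading the drawing comes next. Partner A holds a chain of three nitrogens: N7 carries the fluorophenyl ring, N9 is the middle atom with the formal positive charge, and N3 is the terminal atom with the formal negative charge. In partner B a double bond joins C2 and C5. C2 carries the ethoxy group and a methyl group, and C5 is the bare methylene end. Two bonds form, N7-C5 and N3-C2, and they close a ring of five atoms in the product: C2, N3, N9, N7 and C5. C5-C2 drops to a single bond, and N7-N9 drops to a single bond.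

The forecaster expected the main flow of electrons to run from partner B into partner A. The ethoxy group on C2 should push electron density onto C5. That would make C5 the nucleophilic carbon, and it would leave C2 to carry positive charge as the ring closes. The forecaster reasoned that C2 would be quaternary in the product and that cationic character would gather there. The forecaster concluded that N3-C2 should trail N7-C5 clearly at the transition state. The forecaster pictured N7-C5 as fairly advanced there, while the forecaster pictured N3-C2 as still long. The forecaster reasoned that the electron-rich partner should bring the barrier down somewhat. The substituents on C2 would cost a little, and pairing the substituted carbon with the terminal nitrogen would cost a little too. The long forming bonds and a partly kept azide line should mean an early transition state.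

On to the calculation, starting with the geometry. The new bonds of the ring stand at an N7-C5 distance of 1.45 Å at the product end of the path and an N3-C2 distance of 1.50 Å. Going back along the path we meet an N7-C5 distance of 2.14 Å at the transition state. The forecast of 2.10 Å for N7-C5 proved 0.04 Å too short, which counts as a hit. The other forming bond comes to an N3-C2 distance of 2.20 Å. The forecast of 2.40 Å for N3-C2 proved 0.20 Å too long.

How far have the bonds come by this point? Bond orders are Wiberg bond orders in the IAO basis and charges are IAO charges, at B3LYP-D3(BJ)/def2-SVP. The forming pair shows N7-C5 with a bond order of 0.33 at the transition state and N3-C2 with a bond order of 0.31. Inside the partners we find C5-C2 with a bond order of 1.46, N7-N9 with a bond order of 1.38 and N3-N9 with a bond order of 2.06. As a single figure for progress, the two forming bonds have made 34% of their change in bond order on average. Charge has moved as well: partner B has given up 0.15 e of charge at the transition state, and partner A has taken up 0.15 e of charge at the transition state. Along the path the bonds change in one stage. The blind forecast that the transition state would be early holds: this is an early transition state.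

Energies now. Here the level is B3LYP-D3(BJ)/def2-TZVP//B3LYP-D3(BJ)/def2-SVP in the gas phase, energies are told in enthalpy and a barrier is measured from the separated molecules, save where something else is named. The separate partners come with the HOMO of partner A at -6.6 eV at B3LYP-D3(BJ)/def2-SVP and the LUMO of partner A at -1.3 eV at B3LYP-D3(BJ)/def2-SVP, and on the other side with the HOMO of partner B at -6.0 eV at B3LYP-D3(BJ)/def2-SVP and the LUMO of partner B at 0.8 eV at B3LYP-D3(BJ)/def2-SVP. The gap from the HOMO of partner A to the LUMO of partner B at B3LYP-D3(BJ)/def2-SVP, 7.4 eV, is larger than the gap from the HOMO of partner B to the LUMO of partner A at B3LYP-D3(BJ)/def2-SVP, 4.7 eV. Reaching the saddle region has a price, and the bill starts with 23.7 kcal/mol of electronic energy to distort partner A into its transition-state shape at B3LYP-D3(BJ)/def2-SVP in the gas phase. Beside it stands 12.8 kcal/mol of electronic energy to distort partner B into its transition-state shape at B3LYP-D3(BJ)/def2-SVP in the gas phase. Against these the calculation sets an electronic interaction energy of -16.7 kcal/mol between the two distorted partners at the transition state at B3LYP-D3(BJ)/def2-SVP in the gas phase. For the step as a whole the computed figure is a -16.1 kcal/mol reaction energy at B3LYP-D3(BJ)/def2-TZVP//B3LYP-D3(BJ)/def2-SVP in the gas phase, in enthalpy, between the separate, relaxed molecules of the two sides. The climb itself appears as a 19.7 kcal/mol barrier at B3LYP-D3(BJ)/def2-SVP in the gas phase, in electronic energy, above the separated molecules. Last comes a 23.9 kcal/mol barrier at B3LYP-D3(BJ)/def2-TZVP//B3LYP-D3(BJ)/def2-SVP in the gas phase, in enthalpy, above the separated molecules. The blind forecast of 18.0 kcal/mol for the barrier in enthalpy above the separated molecules at B3LYP-D3(BJ)/def2-TZVP//B3LYP-D3(BJ)/def2-SVP in the gas phase proved 5.9 kcal/mol too low. On the same geometries the more reliable ωB97M-V/def2-TZVP gives this step a reaction energy of -25.8 kcal/mol in enthalpy. On the same geometries ωB97M-V/def2-TZVP puts this step's barrier 3.5 kcal/mol higher than B3LYP-D3(BJ)/def2-TZVP does.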